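`COc1ccc([C:6]2=[CH:8][C@H:4](C)[O:3]2)cc1`

Which bonds between O3, C4, C6 and C8 have to be made and broken in this step: `COc1ccc([C:6]2=[CH:8][C@H:4](C)[O:3]2)cc1>>COc1ccc([C:6](/[CH:8]=[CH:4]/C)=[O:3])cc1`? As drawn, from left to right, this step is a four-electron ring opening of a 2H-oxete. You can read the answer off the drawing, so start with the reactant and take its ring. It has four members: one oxygen and three carbons. O3 is singly bonded to C4 and to C6, C6 is doubly bonded to C8, and C8 is singly bonded to C4.

What sits on each of these atoms? C6 carries a benzene ring, with a methoxy group para to the point of attachment. C8 carries one hydrogen. C4 carries one hydrogen and one methyl group, and it is the one stereocentre of the molecule, drawn with a defined configuration. O3 carries nothing beyond its two ring bonds.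

So what has to change? O3-C4 breaks, and that opens the ring. It is the one bond lost outright. O3-C6 rises to a double bond. C8-C4 rises to a double bond. C6-C8 drops to a single bond. Does any new pair of atoms become bonded? No: these three bonds join atoms that are already joined in the reactant.

And the product? It is an open-chain enone: C6 is now a ketone carbon bearing the aryl group, and C8 and C4 share a double bond, drawn with C6 and the methyl group trans. The stereocentre at C4 is gone.

Barriers from the reactant at its lowest located minimum, in electronic energy, in the gas phase, on geometries optimised at B3LYP-D3(BJ)/def2-SVP. The barrier of this step: 23.1 kcal/mol at B3LYP/def2-SVP; 22.7 kcal/mol at B3LYP-D3(BJ)/def2-SVP; the move, -0.4 kcal/mol. Its class, 206 steps computed alike, has a median of -0.5 kcal/mol for that change, with eight of ten from -0.9 kcal/mol to 0.0 kcal/mol: this step lies inside that span. The class's median move, -0.5 kcal/mol, is small: what counts on a next step of this class computed alike is the allowance: the barrier at B3LYP/def2-SVP with the median added came within 0.5 kcal/mol of the barrier at B3LYP-D3(BJ)/def2-SVP in eight of ten or more of these steps. On this step itself 23.1 kcal/mol with the median added gives 22.6 kcal/mol, 0.1 kcal/mol from the 22.7 kcal/mol at B3LYP-D3(BJ)/def2-SVP: within that allowance.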